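`C/[N+:5]([O-:4])=[CH:1]/c1cccc(Cl)c1.C/[CH:8]=[CH:9]/C=O`

Let us put on the board the ring of five atoms in which the bonds change: C1, N5, O4, C8 and C9. Going round it, C1 is bonded to N5, N5 to O4 and C8 to C9, and the two gaps lie between O4 and C8 and between C9 and C1. Drawn in full, the reaction is `C/[N+:5]([O-:4])=[CH:1]/c1cccc(Cl)c1.C/[CH:8]=[CH:9]/C=O>>C[N:5]1[O:4][C@@H:8](C)[C@H:9](C=O)[C@@H:1]1c1cccc(Cl)c1`.

As drawn, from left to right, this step is a 1,3-dipolar cycloaddition of a nitrone to an alkene.

In `C/[N+:5]([O-:4])=[CH:1]/c1cccc(Cl)c1`, C1 carries the chlorophenyl ring and a double bond to N5, and N5 carries a methyl group and O4. N5 bears the formal positive charge and O4 the formal negative one. In `C/[CH:8]=[CH:9]/C=O`, C8 carries a methyl group, C9 carries the formyl group, and a double bond joins the two. Now we read across to `C[N:5]1[O:4][C@@H:8](C)[C@H:9](C=O)[C@@H:1]1c1cccc(Cl)c1`. Two bonds form, C1-C9 and O4-C8, and these close the ring. C1-N5 drops to a single bond, and so does C9-C8. The drawn ring has neither formal charge. N5 keeps its methyl group, C1 its chlorophenyl ring, C8 its methyl group and C9 its formyl group, and C1, C8 and C9 are stereocentres as drawn. The transition state we follow is exo, with formyl as the reference group, and s-trans.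

We want heights and bond orders along this path, and two conventions go with them. The level is B3LYP-D3(BJ)/def2-SVP in the gas phase, the energies are given in electronic energy and a barrier is counted from the complex of the two partners, unless something else is named. The bond orders are of Wiberg's kind, in the IAO basis.

Where does the transition state lie? The transition state is reached at 55% of the stretch of the path in which the bonds change. At that place we look at the two new bonds, C1-C9 and O4-C8: the point at 55% of the stretch of the path in which the bonds change has an electronic energy at B3LYP-D3(BJ)/def2-SVP in the gas phase of 18.9 kcal/mol above the complex of the two partners, with 2.26 Å for C1-C9 (bond order 0.34), 1.89 Å for O4-C8 (0.49).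

How high is that saddle point? The calculation gives a barrier of 18.9 kcal/mol at B3LYP-D3(BJ)/def2-SVP in the gas phase, in electronic energy, above the complex of the two partners, and right beside it stands a barrier of 20.7 kcal/mol at ωB97M-V/def2-TZVP//B3LYP-D3(BJ)/def2-SVP in the gas phase, in electronic energy, above the complex of the two partners.

How far have the bond changes come at the transition state? Judged by how far the bond changes have come at the transition state, 44% on average (under 40% early, over 60% late), the transition state is central; the per cent of the stretch says where it lies on the way, which is another measure. The path has a single stage.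

We turn once more to C1-C9 and O4-C8: the point at 99% of the stretch of the path in which the bonds change has an electronic energy at B3LYP-D3(BJ)/def2-SVP in the gas phase of 2.5 kcal/mol below the complex of the two partners, with 1.70 Å for C1-C9 (bond order 0.85), 1.48 Å for O4-C8 (0.89).

The path goes on beyond the point at 99% of that stretch: the energy there is still 5.7 kcal/mol above the minimum at the product end of the path. For the whole path we have a -8.2 kcal/mol reaction energy at B3LYP-D3(BJ)/def2-SVP in the gas phase, in electronic energy, between the minima at the two ends of the path. With the geometries unchanged, a better level, ωB97M-V/def2-TZVP, gives this step a reaction energy of -17.3 kcal/mol.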